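A: The drawing comes first: `O=[C:6]1[CH2:8][CH:3]=[C:5]1c1ccoc1>>O=[C:6]=[C:5](c1ccoc1)[CH:3]=[CH2:8]`. C6 carries the carbonyl oxygen. C5, its neighbour in the ring, carries the furan ring, and C3 has a single hydrogen. C8 is a methylene end with only hydrogens on it.

B: What size is the ring, and what changes in it?

A: It is four-membered, with C6, C8, C3 and C5 as its atoms. C6-C8 breaks. C6-C5 rises to a double bond, C3-C8 rises to a double bond, and C5-C3 drops to a single bond.

A: As drawn, from left to right, this step is an electrocyclic ring opening of a cyclobutenone to a vinylketene.

B: What would one expect from the structures alone?

A: The forecaster reasoned that the ring would have to twist at a cost until its opening paid back. It expected the furan ring to stabilise both sides roughly alike. The forecaster thought delocalisation into the growing ketene should trim the barrier slightly.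

B: And the far end of the step?

A: The forecaster argued that the gain from opening the ring would be largely cancelled by the cost of the cumulated ketene. It concluded that the step should come out close to level and slightly uphill in electronic energy.

B: Then the barrier itself. What are we counting in?

A: Energies are given in electronic energy at ωB97M-V/def2-TZVP//B3LYP-D3(BJ)/def2-SVP in the gas phase, unless something else is named, and a barrier is counted from the reactant at its lowest located minimum. The calculation finds a barrier in electronic energy above the reactant at its lowest located minimum at ωB97M-V/def2-TZVP//B3LYP-D3(BJ)/def2-SVP in the gas phase that comes to 30.2 kcal/mol. The blind forecast of 30.0 kcal/mol for the barrier in electronic energy above the reactant at its lowest located minimum at ωB97M-V/def2-TZVP//B3LYP-D3(BJ)/def2-SVP in the gas phase lies 0.2 kcal/mol under the calculated value and counts as a hit.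

B: Add the zero-point term.

A: That brings a barrier in electronic energy with zero-point energy above the reactant at its lowest located minimum at ωB97M-V/def2-TZVP//B3LYP-D3(BJ)/def2-SVP in the gas phase that comes to 28.4 kcal/mol.

B: Enthalpy next?

A: Enthalpy comes with a barrier in enthalpy above the reactant at its lowest located minimum at ωB97M-V/def2-TZVP//B3LYP-D3(BJ)/def2-SVP in the gas phase that comes to 28.5 kcal/mol.

B: And free energy?

A: The harmonic treatment has a barrier in free energy (harmonic, 1 atm) above the reactant at its lowest located minimum at ωB97M-V/def2-TZVP//B3LYP-D3(BJ)/def2-SVP in the gas phase that comes to 28.3 kcal/mol. Handling the low modes after Grimme brings a barrier in free energy (low modes after Grimme, 1 atm) above the reactant at its lowest located minimum at ωB97M-V/def2-TZVP//B3LYP-D3(BJ)/def2-SVP in the gas phase that comes to 28.3 kcal/mol.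

B: The standard state of a free energy for dissolved species is the reference concentration at which each species is counted. What happens on the molar scale?

A: The harmonic treatment there stands at a barrier in free energy (harmonic, 1 M) above the reactant at its lowest located minimum at ωB97M-V/def2-TZVP//B3LYP-D3(BJ)/def2-SVP in the gas phase that comes to 28.3 kcal/mol. With the Grimme treatment we have a barrier in free energy (low modes after Grimme, 1 M) above the reactant at its lowest located minimum at ωB97M-V/def2-TZVP//B3LYP-D3(BJ)/def2-SVP in the gas phase that comes to 28.3 kcal/mol.

B: Where does the step lead?

A: The opening carries a reaction energy of 3.0 kcal/mol in electronic energy between the minima at the two ends of the path at ωB97M-V/def2-TZVP//B3LYP-D3(BJ)/def2-SVP in the gas phase. The same path shows a reaction energy of 1.9 kcal/mol in electronic energy between the minima at the two ends of the path at B3LYP-D3(BJ)/def2-SVP in the gas phase. The step also has a reaction energy of 2.8 kcal/mol in electronic energy between the separate, relaxed molecules of the two sides at ωB97M-V/def2-TZVP//B3LYP-D3(BJ)/def2-SVP in the gas phase. The blind forecast of 5.0 kcal/mol for the reaction energy in electronic energy between the separate, relaxed molecules of the two sides at ωB97M-V/def2-TZVP//B3LYP-D3(BJ)/def2-SVP in the gas phase lies 2.2 kcal/mol over the calculated value.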